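I start where the forecaster started. The forecaster pictured one cyclic group transfer, with the alkene taking the oxygen of the breaking ring carbon-oxygen bond while the hydrogen on nitrogen moved across. I keep the structures in front of me before following that thought. One molecule is `[H]/[N:6]=[C:4]1\[O:5]CC1=O`, a four-membered ring with a ketone and an exocyclic imine. The other is `[CH2:9]=[CH2:3]`. The product is `[CH3:9][CH2:3][O:5]CC(=O)[C:4]#[N:6]`, an open chain with an ethyl ether and a cyano group. To fix the names, partner A is `[H]/[N:6]=[C:4]1\[O:5]CC1=O`, which bears H6, C4, O5 and N6, and partner B is `[CH2:9]=[CH2:3]`, which bears C3 and C9.

I list the changes. C9-H6 forms. C3-O5 forms. N6-H6 breaks. O5-C4 breaks. The reacting atoms make a ring of six at the transition state.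

Now the forecaster's reasoning on the height. The forecaster reasoned that opening the small ring should help. It reasoned that the emerging cyano group should help as well. Against that, the forecaster argued that the plain alkene would offer no polarisation to assist either end. It thought the cyclic array would force a rigid approach. The forecaster concluded that the helping factors should pull the cost below what such transfers to a plain alkene would otherwise demand.

Then the geometry. The forecaster expected the ring carbon-oxygen bond to be stretched yet still bonded at the saddle point. It expected the new carbon-oxygen bond to be still long there. The forecaster judged that the transition state should be central.

I turn to the calculation. I begin with the oxygen end. The optimised saddle point has C3-O5 measuring 2.05 Å at the transition state. On this new bond, the forecast of 2.05 Å for C3-O5 was exactly right, which counts as a hit. I note where it is going: the path closes with C3-O5 measuring 1.42 Å at the product end of the path.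

Next the bond that opens the ring. It starts as O5-C4 measuring 1.39 Å at the reactant end of the path. At the top I find O5-C4 measuring 1.79 Å at the transition state. The forecast of 1.85 Å for O5-C4 was 0.06 Å too long, which counts as a hit.

The hydrogen comes next. The saddle point shows C9-H6 measuring 1.35 Å and N6-H6 measuring 1.34 Å. The mode that carries the system over is a single imaginary frequency of 1449i cm-1.

How far has each bond come? I need a convention: by bond order is meant the Wiberg bond order in the IAO basis, by charge the IAO charge, at B3LYP-D3(BJ)/def2-SVP. For the two breaking bonds, N6-H6 has covered 55% of the way to its product bond order at the transition state, and O5-C4 has covered 52% of the way to its product bond order. For the two forming bonds, C9-H6 has covered 46% of the way to its product bond order, and C3-O5 has covered 37% of the way to its product bond order. At the oxygen, at the transition state, C3-O5 is less advanced than O5-C4. Over all four, the four forming and breaking bonds have made 48% of their change in bond order on average at the transition state. As to where the saddle point lies, the blind forecast that the transition state would be central holds: the transition state is central.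

Now energy. I set the convention once: barriers are counted from the complex of the two partners; unless something else is named they are given in electronic energy, in the gas phase, at ωB97M-V/def2-TZVP//B3LYP-D3(BJ)/def2-SVP. I want to know what each molecule pays to reach its shape. In the computed split, the 59.7 kcal/mol of electronic energy to distort partner A, the 10.4 kcal/mol of electronic energy to distort partner B and the electronic interaction energy of -21.4 kcal/mol between them add up to the barrier of 48.7 kcal/mol in electronic energy above the separated molecules at B3LYP-D3(BJ)/def2-SVP in the gas phase. Between the two costs, the electronic distortion energy of partner B at B3LYP-D3(BJ)/def2-SVP in the gas phase, 10.4 kcal/mol, is smaller than that of partner A, 59.7 kcal/mol.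

What lies at the far end? The path ends with a reaction energy of -23.2 kcal/mol in electronic energy between the minima at the two ends of the path at ωB97M-V/def2-TZVP//B3LYP-D3(BJ)/def2-SVP in the gas phase.

The climb itself is left. The calculation finds a barrier in electronic energy above the complex of the two partners at ωB97M-V/def2-TZVP//B3LYP-D3(BJ)/def2-SVP in the gas phase that comes to 59.2 kcal/mol. For the height, the blind forecast of 33.0 kcal/mol for the barrier in electronic energy above the complex of the two partners at ωB97M-V/def2-TZVP//B3LYP-D3(BJ)/def2-SVP in the gas phase was 26.2 kcal/mol too low.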